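On both sides of this step the molecule stays the same: every bond remains in place, and the start and end are drawn alike. Here is the whole structure: `FC(F)(F)c1[n:9][n:6](-[c:10]2[c:1]([Cl:8])ccc[cH:4]2)[c:2](-[c:3]2[cH:7]ccc(c2)-c2cc(S(=O)(C)=O)ccc2)[cH:5]1`. The moving part is N6-C10, the bond joining a pyrazole nitrogen to a chlorinated phenyl ring. Elsewhere the pyrazole carries a trifluoromethyl group on the carbon bonded to N9, and C2 holds a phenyl ring that leads on to a second phenyl ring bearing a methylsulfonyl group. The step is the passage of two linked aromatic rings through a common plane. Around N6-C10, N9 is bare, C2 bears an aryl ring, C4 bears a hydrogen and C1 bears a chlorine. The energies and structures were taken from a neural network potential, OrbMol v2.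

The forecaster, working from the drawing alone, judged that the chlorinated ring began well twisted, with chlorine uneasy near either flank, the aryl group on C2 crowding the other side, and too little conjugation across the bond to compete; some stacking between the aryl rings might add to that. The forecaster took the flat form in question as the easier passage of the pair, with the large chlorine going past the lone pair of N9 and avoiding the aryl-bearing carbon. That contact still carried a price in the forecaster's reckoning, from electrostatic and steric repulsion. On the other flank H4 had to slip past C2 and its aryl group, and the forecaster reasoned that this aryl ring could turn toward perpendicular, present its face to H4 and relieve much of the clash, at the loss of its own conjugation. The pyrazole ring splayed its substituents outward, which the forecaster counted as softening both contacts, and the bonds at N6 and C2 could bend apart as well. Summing these costs and subtracting a little for conjugation in the flat form, the forecaster settled on a moderate barrier.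

Now the calculation, which carried the ring through that same passage. At the transition state C2 faces C4 and N9 faces C1. The torsion angle C2-N6-C10-C1 measures 179° at the saddle point. The twist about N6-C10 passes from about 75° at the start to 1° in the transition state and to about 75° at the end. The guess for the twist at the start, 68°, lay about 7° too narrow. The contacts come next. At the transition state, where C2 meets C4, C3···H4 is down to 2.19 Å. Where N9 passes C1, N9···Cl8 closes to 2.82 Å at the saddle. C3-C2 turns as well on the way. The hinge itself deserves a glance. N6-C10 is 1.42 Å at the start, 1.44 Å at the saddle point and 1.42 Å at the end. The angle N9-N6-C10 reads 119° at the saddle, against 120° at the start and 120° at the end. Keep the origin of the energies in mind when you read them. The potential imitates ωB97M-V/def2-TZVPD. Every energy below sits on that footing. Barriers count from the starting form, as gas-phase electronic energy. The passage costs a 13.8 kcal/mol barrier. One starting conformer stands behind the barrier. The guess of 9.0 kcal/mol for the barrier came out 4.8 kcal/mol too low. The second minimum sits 1.5 kcal/mol above the first. The profile also holds a return barrier of 12.3 kcal/mol. The passage with C2 facing C1 was not computed.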